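Start with what sits around the reacting atoms in `N/[CH:4]=[C:1](\N)N[CH:6]=[O:5]`. C4 is an alkene carbon that carries an amino group and a hydrogen. Its partner in the double bond, C1, carries a second amino group and the nitrogen of a formamide unit. That same nitrogen is bonded to C6, the formyl carbon, and C6 is double-bonded to O5. So C1 and C6 are one atom apart, with the nitrogen as the bridge, while C4 and O5 stand at the two outer ends of the chain.

The product is `N[C@@H:4]1[O:5][C@H:6]2N[C@:1]21N`. Two bonds form: C1-C6 closes a three-membered ring with the bridging nitrogen, and C4-O5 closes a four-membered ring that contains the oxygen. The two small rings share one edge. On the way C1-C4 drops to a single bond, and C6-O5 drops to a single bond as well. At the transition state the reacting atoms form a ring of four atoms.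

The forecaster reasoned that C1 and C6 start close to each other through the shared nitrogen, so that their contact should develop with little motion. It reasoned that C4 and O5 would have to swing toward each other over a greater distance, so C1-C6 was expected to change before C4-O5. The forecaster pictured the three-membered ring as essentially made before the oxygen closure completes, and it therefore expected a path in two distinguishable stages. The product should be very high in energy in the forecaster's view, and that should pull the transition state to the late side. The forecaster argued that a thermal four-centre closure would have no easy route, and it expected the barrier to exceed that of ordinary ring closures.

Now for the path itself, with two conventions set down at the outset. For the energies, the level is B3LYP-D3(BJ)/def2-SVP in the gas phase and the energies are given in electronic energy, unless something else is named; a barrier is counted from the minimum at the reactant end of the path. For the bonds, the bond orders are of Wiberg's kind, in the IAO basis and the charges are IAO charges.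

The thing to watch on the way up is the pair of distances C1-C6 and C4-O5. In the calculation, 26% into the stretch of the path in which the bonds change, the electronic energy at B3LYP-D3(BJ)/def2-SVP in the gas phase stands at 65.9 kcal/mol above the minimum at the reactant end of the path; C1-C6 is 1.76 Å long (bond order 0.37), C4-O5 is 2.36 Å long (0.07).

Where is the top of the hill, and what does it cost? The path's own summit corresponds to a barrier of 76.4 kcal/mol in electronic energy above the minimum at the reactant end of the path at B3LYP-D3(BJ)/def2-SVP in the gas phase. A single-point energy on the same geometries yields a barrier of 71.0 kcal/mol in electronic energy above the minimum at the reactant end of the path at ωB97M-V/def2-TZVP//B3LYP-D3(BJ)/def2-SVP in the gas phase. As to the height, the blind forecast of 50.0 kcal/mol for the barrier in electronic energy above the minimum at the reactant end of the path at B3LYP-D3(BJ)/def2-SVP in the gas phase was 26.4 kcal/mol too low.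

On where the summit lies among the bond changes: the blind forecast that the transition state would be late does not hold: judged by how far the bond changes have come, the transition state is central.

Do the two new bonds change one after the other? The forecast that C1-C6 would change before C4-O5 along the path holds: along the path C1-C6 changes before C4-O5.

The number of stages is the next matter, and here the forecast that the path would run in two stages does not hold: the path has a single stage.

What remains is the product end of the stretch, where the oxygen closure is the distance to look at: 99% into the stretch of the path in which the bonds change, the electronic energy at B3LYP-D3(BJ)/def2-SVP in the gas phase stands at 58.2 kcal/mol above the minimum at the reactant end of the path; C1-C6 is 1.46 Å long (bond order 0.95), C4-O5 is 1.63 Å long (0.76).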